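`COC(=O)C[N+:8]([B-:4](F)(F)[CH2:2][CH:1]=[CH2:5])=[CH2:3]`

The ring in which the bonds change has six atoms: C3, N8, B4, C2, C1 and C5. They belong to the step `COC(=O)C[N+:8]([B-:4](F)(F)[CH2:2][CH:1]=[CH2:5])=[CH2:3]>>COC(=O)C[N:8]([B:4](F)F)[CH2:3][CH2:5][CH:1]=[CH2:2]`. On the left, B4 bears two fluorines and the allyl chain through C2, with a formal negative charge; N8 has a formal positive charge and a double bond to C3. C5-C3 forms and C2-B4 breaks. In the same step C1-C2 rises to a double bond, while C5-C1 and N8-C3 each drop to a single bond. As drawn, from left to right, this step is a transfer of the allyl group from boron to the imine carbon within the adduct of an allylborane with an imine, over a ring of six, giving an aminoborane. At the saddle point the six atoms lie roughly as in the boat form of cyclohexane.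

How high does that saddle point stand, and how many numbers can carry the name of its barrier? Unless something else is named, an energy here is an electronic energy at ωB97M-V/def2-TZVP on geometries from B3LYP-D3(BJ)/def2-SVP in the gas phase and a barrier is counted from the reactant at its lowest located minimum. On that footing the step has a barrier of 13.7 kcal/mol at ωB97M-V/def2-TZVP//B3LYP-D3(BJ)/def2-SVP in the gas phase, in electronic energy, above the reactant at its lowest located minimum.

What becomes of this number when the bare electronic energy gives way to other kinds of energy? Zero-point energy comes in next, and the step then has a barrier of 13.9 kcal/mol at ωB97M-V/def2-TZVP//B3LYP-D3(BJ)/def2-SVP in the gas phase, in electronic energy with zero-point energy, above the reactant at its lowest located minimum. At B3LYP-D3(BJ)/def2-SVP in the gas phase, electronic energy with zero-point energy in place of electronic energy moves the barrier, counted from the reactant at its lowest located minimum, by 0.2 kcal/mol: the two values count as about the same.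

And enthalpy? The enthalpy of activation is the difference in enthalpy between the saddle point and the reactant. The calculation finds a barrier of 13.1 kcal/mol at ωB97M-V/def2-TZVP//B3LYP-D3(BJ)/def2-SVP in the gas phase, in enthalpy, above the reactant at its lowest located minimum. At B3LYP-D3(BJ)/def2-SVP in the gas phase, enthalpy in place of electronic energy moves the barrier, counted from the reactant at its lowest located minimum, by 0.6 kcal/mol: the two values count as about the same.

Where does free energy place the saddle point? The harmonic treatment yields a barrier of 15.5 kcal/mol at ωB97M-V/def2-TZVP//B3LYP-D3(BJ)/def2-SVP in the gas phase, in free energy (harmonic, 1 atm), above the reactant at its lowest located minimum. At B3LYP-D3(BJ)/def2-SVP in the gas phase, free energy (harmonic, 1 atm) in place of electronic energy raises the barrier, counted from the reactant at its lowest located minimum, by 1.8 kcal/mol.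

Does the treatment of the low modes matter? Their treatment after Grimme yields a barrier of 15.0 kcal/mol at ωB97M-V/def2-TZVP//B3LYP-D3(BJ)/def2-SVP in the gas phase, in free energy (low modes after Grimme, 1 atm), above the reactant at its lowest located minimum. At B3LYP-D3(BJ)/def2-SVP in the gas phase, free energy (low modes after Grimme, 1 atm) in place of electronic energy raises the barrier, counted from the reactant at its lowest located minimum, by 1.3 kcal/mol.

What about the standard state? The other standard state brings a barrier of 15.5 kcal/mol at ωB97M-V/def2-TZVP//B3LYP-D3(BJ)/def2-SVP in the gas phase, in free energy (harmonic, 1 M), above the reactant at its lowest located minimum and a barrier of 15.0 kcal/mol at ωB97M-V/def2-TZVP//B3LYP-D3(BJ)/def2-SVP in the gas phase, in free energy (low modes after Grimme, 1 M), above the reactant at its lowest located minimum.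

Does the figure stay put when the level of theory changes and the geometries do not? Level after level on the same structures (the saddle point and the minima on both sides, from B3LYP-D3(BJ)/def2-SVP), the barrier in electronic energy above the reactant at its lowest located minimum in the gas phase reads 10.6 kcal/mol at B3LYP-D3(BJ)/def2-SVP, 12.3 kcal/mol at M06-2X/6-311+G(d,p), 11.4 kcal/mol at M06-2X/6-31G(d) and 13.7 kcal/mol at ωB97M-V/def2-TZVP.

How do two of these levels stand against the level of the geometries? With B3LYP-D3(BJ)/def2-SVP as the reference, M06-2X/6-311+G(d,p)//B3LYP-D3(BJ)/def2-SVP gives a barrier, counted from the reactant at its lowest located minimum, that is 1.7 kcal/mol higher, in electronic energy in the gas phase. For the second of them, with B3LYP-D3(BJ)/def2-SVP as the reference, M06-2X/6-31G(d)//B3LYP-D3(BJ)/def2-SVP moves the barrier, counted from the reactant at its lowest located minimum, by no more than 0.8 kcal/mol, in electronic energy in the gas phase: the two values count as about the same.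

Where does the step lead? It leads to `C=CCCN(CC(=O)OC)B(F)F`. The step shows a reaction energy of -27.6 kcal/mol at B3LYP-D3(BJ)/def2-SVP in the gas phase, in electronic energy, between the minima at the two ends of the path. It also shows a reaction energy of -28.6 kcal/mol at ωB97M-V/def2-TZVP//B3LYP-D3(BJ)/def2-SVP in the gas phase, in electronic energy, between the minima at the two ends of the path.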